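Notes to self on the nitrile-to-isonitrile shift, `OCC#[C:3][C:5]#[N:4]>>OCC#[C:3][N+:4]#[C-:5]`.

The forecaster pictured this as a swing of C3 from one end of the cyano group to the other. To the forecaster the hydroxymethyl tail was only a spectator. It reasoned that C3 would pass through a triangular arrangement and would be bound partly to both C5 and N4 there.

What the drawings alone say: in `OCC#[C:3][C:5]#[N:4]` the alkynyl carbon C3 is bonded to C5, and C5 carries the triple bond to N4. In `OCC#[C:3][N+:4]#[C-:5]` C3 is bonded to N4, N4 has a formal positive charge and C5 a formal negative charge. C3-N4 forms and C3-C5 breaks. The three reacting atoms make a ring of three at the saddle point.

On the cost, the forecaster reasoned that the bond between two sp carbons should be strong. It expected this bond to be largely given up while the new bond to nitrogen could offer nothing yet in return. The forecaster thought that the nitrogen lone pair would be turned away from C3 at the start. It held that the π system of the migrating alkynyl carbon could ease the bridging position somewhat. The forecaster judged that the isonitrile should lie above the nitrile, and it expected this to add to the barrier.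

On geometry, the forecaster expected both partial bonds to be stretched at the saddle point. It guessed that the forming bond would be the shorter of the two, because it thought the unfavourable thermodynamics would pull the saddle toward the product side. The forecaster judged that the bridging structure should be close to symmetric, so it expected a central transition state.

Now the calculation, geometry to begin with. The path runs in one stage. For reference, the calculation gives C3-C5 measuring 1.38 Å at the reactant end of the path, and C3-N4 measuring 1.31 Å at the product end of the path. The saddle point itself has C3-N4 at 1.73 Å and C3-C5 at 1.49 Å at the transition state.

How much bonding is there in the triangle? A convention is needed here: bond orders are Wiberg bond orders in the IAO basis and charges are IAO charges, at B3LYP-D3(BJ)/def2-SVP. The calculation gives a C3-N4 bond order of 0.45 at the transition state and a C3-C5 bond order of 0.89. The bond inside the cyano group shows a C5-N4 bond order of 2.29. Expressed as progress, C3-N4 has covered 36% of the way to its product bond order, and C3-C5 has covered 26% of the way to its product bond order. On average, the two forming and breaking bonds have made 31% of their change in bond order on average. The calculation also gives a synchronicity of 0.83 at the transition state.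

Charges, for my own bookkeeping. The calculation starts with C5 with a charge of 0.13 e at the reactant end of the path, C3 with a charge of -0.08 e and N4 with a charge of -0.19 e. At the saddle point it has C5 with a charge of 0.00 e at the transition state, C3 with a charge of 0.01 e and N4 with a charge of -0.10 e.

Then the energies. Convention: energies are given in electronic energy at ωB97M-V/def2-TZVP//B3LYP-D3(BJ)/def2-SVP in the gas phase, unless something else is named, and a barrier is counted from the minimum at the reactant end of the path. According to the calculation, the same saddle point gives a barrier in electronic energy above the minimum at the reactant end of the path in the gas phase of 66.7 kcal/mol at B3LYP-D3(BJ)/def2-SVP, 63.0 kcal/mol at M06-2X/def2-TZVP and 62.6 kcal/mol at ωB97M-V/def2-TZVP. Across the whole step the calculation gives a reaction energy of 25.1 kcal/mol in electronic energy between the minima at the two ends of the path at ωB97M-V/def2-TZVP//B3LYP-D3(BJ)/def2-SVP in the gas phase.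

Verdicts, item by item. On the height of the climb: the blind forecast of 62.0 kcal/mol for the barrier in electronic energy above the minimum at the reactant end of the path at ωB97M-V/def2-TZVP//B3LYP-D3(BJ)/def2-SVP in the gas phase came out 0.6 kcal/mol too low, which counts as a hit. On the new bond: the blind forecast of 1.82 Å for C3-N4 at the transition state came out 0.09 Å too long, which counts as a hit. On the old bond: the forecast of 1.90 Å for C3-C5 came out 0.41 Å too long. On where the saddle point sits along the path: the blind forecast that the transition state would be central does not hold: this is an early transition state.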